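Study notes, fluorodiene plus aldehyde. Start with the drawn partners, labelled: `F/[CH:8]=[CH:2]/[CH:4]=[CH2:1]` and `Fc1cccc(C[CH:7]=[O:5])c1`. In the diene, fluorine sits on C8, the chain runs C8, C2, C4, C1, and C1 is a bare methylene end. In the aldehyde, the carbonyl carbon C7 is double-bonded to O5 and also carries a hydrogen and a methylene that leads to a fluorinated benzene ring.

The two diene ends, C1 and C8, take up the two ends of the carbonyl group, and a six-membered ring closes. That can happen two ways round. Meta: `F/[CH:8]=[CH:2]/[CH:4]=[CH2:1].Fc1cccc(C[CH:7]=[O:5])c1>>Fc1cccc(C[C@H:7]2[CH2:1][CH:4]=[CH:2][C@@H:8](F)[O:5]2)c1`, where C1-C7 forms and C8-O5 forms, putting fluorine and oxygen on the same ring carbon. Ortho: `F/[CH:8]=[CH:2]/[CH:4]=[CH2:1].Fc1cccc(C[CH:7]=[O:5])c1>>Fc1cccc(C[C@@H:7]2[C@H:8](F)[CH:2]=[CH:4][CH2:1][O:5]2)c1`, where C8-C7 forms and C1-O5 forms, putting the fluorine-bearing carbon next to C7. Either way C7-O5, C1-C4 and C2-C8 drop to single bonds and C4-C2 rises to a double bond. Each way round comes as an endo and an exo path, four in all, with products that differ in their drawn configuration at C7.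

From the structures alone the forecaster reasoned that the lone pairs of the fluorine on C8 would make C1 the most nucleophilic carbon of the diene. It reasoned that C7 would be the electrophilic end of the carbonyl group, so the C1-C7 pairing of the meta paths should be the best one. The forecaster thought that the ortho paths would pair the weaker nucleophilic end with C7 and would lose the help of fluorine at the forming carbon-oxygen bond, so both ortho barriers should be the higher ones. Within the meta pair the forecaster expected that an endo arylmethyl group would lie over the diene with some gain in attraction, which should put endo meta below exo meta. Within the ortho pair the forecaster expected that an endo arylmethyl group would press against the fluorine on C8, which should put exo ortho below endo ortho.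

Unless something else is named, an energy here is an electronic energy at ωB97M-V/def2-TZVP on geometries from B3LYP-D3(BJ)/def2-SVP in the gas phase and a barrier is counted from the separated molecules. The blind forecast that the barriers would rise in the order the endo meta path, the exo meta path, the exo ortho path and the endo ortho path holds as far as the calculation tells them apart: in rising order of the barrier in electronic energy above the separated molecules at ωB97M-V/def2-TZVP//B3LYP-D3(BJ)/def2-SVP in the gas phase: the endo meta path, 20.5 kcal/mol, and the exo meta path, 21.0 kcal/mol, about the same; the endo ortho path, 24.5 kcal/mol, and the exo ortho path, 25.1 kcal/mol, about the same.

Within the meta pair, the barrier in electronic energy above the separated molecules at ωB97M-V/def2-TZVP//B3LYP-D3(BJ)/def2-SVP in the gas phase of the exo meta path and that of the endo meta path lie 0.5 kcal/mol apart, which counts as about the same. The endo meta path and the exo meta path lie too close to name a winner. Across the endo pair, the barrier in electronic energy above the separated molecules at ωB97M-V/def2-TZVP//B3LYP-D3(BJ)/def2-SVP in the gas phase of the endo meta path lies 4.0 kcal/mol below that of the endo ortho path.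

Next, the transition states themselves: in each one the reacting atoms form a ring of six. Charges are IAO charges and bond orders are Wiberg bond orders in the IAO basis, at B3LYP-D3(BJ)/def2-SVP. On the meta side, the two forming bonds have made 39% of their change in bond order on average at the transition state of the endo meta path, and the transition state of the endo meta path is early. For its exo partner, the two forming bonds have made 38% of their change in bond order on average at the transition state of the exo meta path, and the transition state of the exo meta path is early. Then the ortho side: the two forming bonds have made 42% of their change in bond order on average at the transition state of the endo ortho path, and the transition state of the endo ortho path is central. Its partner goes the same way through the same bonds: the two forming bonds have made 41% of their change in bond order on average at the transition state of the exo ortho path, and the transition state of the exo ortho path is central.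

Now the two forming bonds one against the other. At the transition state of the exo meta path, C1-C7 is further along than C8-O5. Synchronicity comes next. In rising order of the synchronicity at the transition state: the endo meta path, 0.79, and the exo meta path, 0.79, about the same; the endo ortho path, 0.86, and the exo ortho path, 0.89, about the same.

Then the charges on the two diene ends. The calculation places a charge of -0.30 e on C1 at the transition state of the endo meta path and a charge of 0.29 e on C8. Beside that stand a charge of -0.31 e on C1 at the transition state of the exo meta path and a charge of 0.30 e on C8. On the ortho side stand a charge of -0.13 e on C1 at the transition state of the endo ortho path and a charge of 0.14 e on C8. Next to those come a charge of -0.13 e on C1 at the transition state of the exo ortho path and a charge of 0.14 e on C8.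

Now the reaction energies. In rising order of the reaction energy in electronic energy between the separate, relaxed molecules of the two sides at ωB97M-V/def2-TZVP//B3LYP-D3(BJ)/def2-SVP in the gas phase: the exo meta path, -37.7 kcal/mol; the endo meta path, -35.5 kcal/mol; the exo ortho path, -29.4 kcal/mol; the endo ortho path, -26.8 kcal/mol. Does the reaction energy go along with the barrier here? Among the four paths, in every pair that differs in both, the lower barrier in electronic energy above the separated molecules at ωB97M-V/def2-TZVP//B3LYP-D3(BJ)/def2-SVP in the gas phase goes with the lower reaction energy between the separate, relaxed molecules of the two sides.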